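Question: by what sequence of bond changes, and over what barrier, does `Cc1n[nH]c(=O)[nH]1` split into `CC#N` and `[H]/N=C1/NO1`?

Start from the drawn structure, with labels `C[c:2]1[n:6][nH:8][c:5](=[O:4])[nH:7]1`. The ring has five atoms. C2 carries a methyl group and sits between N6 and N7. N6 is a bare ring nitrogen, and its other neighbour is N8, which carries a hydrogen. N8 is attached to C5, the carbonyl carbon, and the oxygen O4 stands outside the ring on C5. N7, which also carries a hydrogen, joins C5 to C2 and closes the ring.

Now the products. One fragment, `C[C:2]#[N:6]`, keeps the methyl group, C2 and N6. The other, `[H]/[N:7]=[C:5]1\[O:4][NH:8]1`, keeps N7, C5, O4 and N8, and in it C5, O4 and N8 make a ring of three atoms. To separate the fragments, two ring bonds must go: C2-N7 breaks and N6-N8 breaks. To close the small ring, N8-O4 forms. The remaining bonds adjust as drawn: C5-O4 drops to a single bond, C5-N7 rises to a double bond, and C2-N6 becomes the triple bond of the nitrile. The reacting atoms form a ring of six atoms at the transition state.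

Three questions are open. Do the two ring bonds break in one motion, or one after the other? Where along the stretch of bond changes does the transition state lie? How high is the barrier?

Two conventions are needed to follow the path. For the energies, unless something else is named, an energy here is an electronic energy at B3LYP-D3(BJ)/def2-SVP in the gas phase, and a barrier is counted from the minimum at the reactant end of the path. For the bonds, the bond orders are of Wiberg's kind, in the IAO basis and the charges are IAO charges.

Look at the reactant end of the stretch, and there at the two ring bonds and at the distance from the oxygen to N8. The calculation gives the following: 3% into the stretch of the path in which the bonds change, the electronic energy at B3LYP-D3(BJ)/def2-SVP in the gas phase stands at 44.1 kcal/mol above the minimum at the reactant end of the path; N8-O4 is 2.29 Å long (bond order 0.13), N6-N8 is 1.33 Å long (1.17), C2-N7 is 1.86 Å long (0.81).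

The question of sequence comes next. According to the calculation, along the path N6-N8 lags behind C2-N7. Likewise, along the path C2-N7 changes before N8-O4. As for the shape of the whole path, the path runs in two stages through a single transition state, with no minimum between them.

What remains to look at is the top of the profile, and there the nitrogen-nitrogen bond and the new contact of the oxygen with N8. The calculation finds that the transition state lies at 76% of the stretch of the path in which the bonds change. At that place, 76% into the stretch of the path in which the bonds change, the electronic energy at B3LYP-D3(BJ)/def2-SVP in the gas phase stands at 104.9 kcal/mol above the minimum at the reactant end of the path; N8-O4 is 1.97 Å long (bond order 0.47), N6-N8 is 1.84 Å long (0.46), C2-N7 is 2.81 Å long (0.01).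

The last question is the height. For the path itself the calculation gives a barrier of 104.9 kcal/mol in electronic energy above the minimum at the reactant end of the path at B3LYP-D3(BJ)/def2-SVP in the gas phase. A single-point energy on the same geometries gives a barrier of 103.4 kcal/mol in electronic energy above the minimum at the reactant end of the path at ωB97M-V/def2-TZVP//B3LYP-D3(BJ)/def2-SVP in the gas phase.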